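On the left of `CC(C)CC[C:8](=[O:4])[CH2:5][SiH3:6]>>CC(C)CC[C:8]([O:4][SiH3:6])=[CH2:5]`, a silyl group sits on the methylene carbon C5; C5 is bonded to the carbonyl carbon C8, which also carries O4 and a branched alkyl chain. The step drawn here, read from left to right, is a 1,3-shift of a silyl group from carbon to oxygen. Read across the arrow, Si6-O4 forms, Si6-C5 breaks, C8-O4 drops to a single bond and C5-C8 rises to a double bond.

From the structures one would expect a cyclic arrangement with silicon between C5 and O4. The forecaster reasoned that silicon should bear five coordination far better than carbon. Bending the silicon-carbon bond out of its preferred direction should still cost energy, and compressing the angle at C8 should add to that cost. The forecaster argued that a silicon-oxygen bond should be much stronger than a silicon-carbon bond. That exchange should outweigh the loss in trading a carbon-oxygen double bond for a weaker carbon-carbon double bond. The step as a whole should therefore release energy.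

How high is the climb to the saddle point? The level is ωB97M-V/def2-TZVP//B3LYP-D3(BJ)/def2-SVP in the gas phase, the energies are given in electronic energy and a barrier is counted from the reactant at its lowest located minimum, unless something else is named. The calculation finds a barrier of 28.9 kcal/mol at ωB97M-V/def2-TZVP//B3LYP-D3(BJ)/def2-SVP in the gas phase, in electronic energy, above the reactant at its lowest located minimum. The blind forecast of 33.0 kcal/mol for the barrier in electronic energy above the reactant at its lowest located minimum at ωB97M-V/def2-TZVP//B3LYP-D3(BJ)/def2-SVP in the gas phase was 4.1 kcal/mol too high. Another starting point for the count gives a barrier of 27.5 kcal/mol at ωB97M-V/def2-TZVP//B3LYP-D3(BJ)/def2-SVP in the gas phase, in electronic energy, above the minimum at the reactant end of the path.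

Across levels of theory, with the saddle point and the minima on both sides kept as optimised at B3LYP-D3(BJ)/def2-SVP, the barrier in electronic energy above the reactant at its lowest located minimum in the gas phase comes to 33.0 kcal/mol at B3LYP-D3(BJ)/def2-SVP, 32.4 kcal/mol at B3LYP-D3(BJ)/6-31G(d), 31.6 kcal/mol at PBE0-D3(BJ)/def2-SVP, 31.8 kcal/mol at ωB97X-D/def2-TZVP and 28.9 kcal/mol at ωB97M-V/def2-TZVP. Taken one at a time, from B3LYP-D3(BJ)/def2-SVP to B3LYP-D3(BJ)/6-31G(d)//B3LYP-D3(BJ)/def2-SVP the barrier, counted from the reactant at its lowest located minimum, moves by 0.6 kcal/mol: the two values count as about the same; both barriers are in electronic energy in the gas phase. Next, from B3LYP-D3(BJ)/def2-SVP to PBE0-D3(BJ)/def2-SVP//B3LYP-D3(BJ)/def2-SVP the barrier, counted from the reactant at its lowest located minimum, falls by 1.4 kcal/mol; both barriers are in electronic energy in the gas phase. Finally, from B3LYP-D3(BJ)/def2-SVP to ωB97X-D/def2-TZVP//B3LYP-D3(BJ)/def2-SVP the barrier, counted from the reactant at its lowest located minimum, falls by 1.2 kcal/mol; both barriers are in electronic energy in the gas phase.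

Where does the step lead? It ends at a -6.6 kcal/mol reaction energy at ωB97M-V/def2-TZVP//B3LYP-D3(BJ)/def2-SVP in the gas phase, in electronic energy, between the reactant and the product, each at its lowest located minimum. The blind forecast of -13.0 kcal/mol for the reaction energy in electronic energy between the reactant and the product, each at its lowest located minimum at ωB97M-V/def2-TZVP//B3LYP-D3(BJ)/def2-SVP in the gas phase was 6.4 kcal/mol too low. The path itself shows a -8.0 kcal/mol reaction energy at ωB97M-V/def2-TZVP//B3LYP-D3(BJ)/def2-SVP in the gas phase, in electronic energy, between the minima at the two ends of the path. It also carries a -5.3 kcal/mol reaction energy at B3LYP-D3(BJ)/def2-SVP in the gas phase, in electronic energy, between the minima at the two ends of the path.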